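`C[C:2](C)=[N+:9](c1ccco1)[BH3-:6]`

Bonds to make and break: H6-C2 forms and B6-H6 breaks, and the whole change as drawn is `C[C:2](C)=[N+:9](c1ccco1)[BH3-:6]>>C[CH:2](C)[N:9](c1ccco1)[BH2:6]`. As drawn, from left to right, this step is a hydride shift from boron to carbon in the Lewis adduct of a borane and an imine. The step starts from the Lewis adduct of the borane and the imine, and the B-N bond stays; the saddle point and the path are computed here for that adduct alone, in the gas phase.

Reading the left side: C2 carries two methyl groups and is drawn with a double bond to N9. N9 also carries B6 and the furan ring, through the ring carbon next to the ring oxygen; it has three neighbours and a formal plus charge. B6 carries three hydrogens, H6 among them, along with N9, and has a formal minus charge.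

Reading the right side: C2 holds its two methyl groups, the former H6 and N9. C2-N9 drops to a single bond. B6 keeps two hydrogens and its bond to N9, and neither boron nor nitrogen carries a formal charge. The furan ring has five members and is drawn the same on both sides.

Neighbour count, for my own checking: boron goes from four neighbours on the left to three on the right, and C2 goes from three to four. N9 has three on both sides. H6 is bonded to B6 on the left and to C2 on the right, and it is the one atom that changes partners.

Still open from the drawings alone: the height of the climb, its place along the path, and how far the bonds have changed at the top.

Convention for these notes: energies are given in electronic energy at B3LYP-D3(BJ)/def2-SVP in the gas phase and a barrier is counted from the minimum at the reactant end of the path, unless something else is named. For the bonds: bond orders are Wiberg bond orders in the IAO basis and charges are IAO charges.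

H6 is the atom to watch, through its distances to C2 and B6. 3% of the way along the stretch of the path in which the bonds change, the electronic energy at B3LYP-D3(BJ)/def2-SVP in the gas phase lies 22.6 kcal/mol above the minimum at the reactant end of the path; H6-C2 measures 2.11 Å (bond order 0.05), B6-H6 measures 1.24 Å (0.88).

Where does the transition state lie? The transition state lies at 15% of the stretch of the path in which the bonds change.

How high is the climb? The climb comes out as a barrier of 23.2 kcal/mol above the minimum at the reactant end of the path, in electronic energy at B3LYP-D3(BJ)/def2-SVP in the gas phase. Beside it stands a barrier of 21.7 kcal/mol above the minimum at the reactant end of the path, in electronic energy at ωB97M-V/def2-TZVP//B3LYP-D3(BJ)/def2-SVP in the gas phase.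

How far have the forming and breaking bonds changed at the transition state? The two forming and breaking bonds have made 14% of their change in bond order at the transition state, on average: by that measure (under 40% early, over 60% late) it is early; where it lies on the way, in per cent of the stretch, is another measure. Along the path the bonds change in one stage.

Now H6-C2 and B6-H6 once more. 96% of the way along the stretch of the path in which the bonds change, the electronic energy at B3LYP-D3(BJ)/def2-SVP in the gas phase lies 1.6 kcal/mol above the minimum at the reactant end of the path; H6-C2 measures 1.12 Å (bond order 0.87), B6-H6 measures 1.97 Å (0.05). The path goes on beyond the point at 96% of that stretch: the energy there is still 28.4 kcal/mol above the minimum at the product end of the path. The step comes out with a reaction energy of -26.8 kcal/mol between the minima at the two ends of the path, in electronic energy at B3LYP-D3(BJ)/def2-SVP in the gas phase.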